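The bonds to be made and broken in `CC(C)(c1ccc(Br)cc1)[C:2]#[CH:5].C[S:6][OH:1]>>CC(C)(c1ccc(Br)cc1)[C:2](=[CH2:5])[S@:6](C)=[O:1]` are C5-H1 and C2-S6, which form, and O1-H1, which breaks. As drawn, from left to right, this step is a syn addition of a sulfenic acid to an alkyne over five centres, giving the vinyl sulfoxide. The alkyne `[CH:5]#[C:2]C(C)(C)c1ccc(Br)cc1` is terminal: C5 bears one hydrogen, and C2 bears a quaternary carbon that carries two methyl groups and a benzene ring with bromine in the para position. The quaternary carbon has no hydrogen of its own. The sulfenic acid `C[S:6][OH:1]` is a chain of three heavy atoms: a methyl group on S6, and S6 bound to O1, which carries H1. The five centres are C2, C5, H1, O1 and S6. Both atoms that add to the alkyne come from this one molecule: H1 passes from O1 to the terminal carbon C5, and S6 attaches to the internal carbon C2. New in the product `[CH2:5]=[C:2]([S@:6](C)=[O:1])C(C)(C)c1ccc(Br)cc1` are a carbon-carbon double bond at C5-C2 in place of the triple bond, a terminal methylene at C5 with two hydrogens, and the sulfoxide sulfur S6 on C2. This sulfur bears the methyl group and O1, has three bonded neighbours where the acid gave it two, and is drawn with a sulfur-oxygen double bond and a defined configuration. O1 now has S6 as its sole bonded neighbour. Counted from the separated molecules: electronic energies, gas phase, geometries from B3LYP-D3(BJ)/def2-SVP throughout. This step's barrier reads 10.6 kcal/mol at M06-2X/def2-TZVP and 10.0 kcal/mol at ωB97M-V/def2-TZVP, a move by -0.6 kcal/mol. The moves of 338 steps computed alike in its class have the median -0.6 kcal/mol; the middle eight tenths reach from -1.1 kcal/mol to -0.3 kcal/mol: this step lies inside that span. The class's median added to the barrier at M06-2X/def2-TZVP estimates the barrier at ωB97M-V/def2-TZVP for a next step computed alike, 0.5 kcal/mol being the allowance: it held in eight of ten or more of these steps. Taken as it is, this step's barrier at M06-2X/def2-TZVP misses the one at ωB97M-V/def2-TZVP by 0.6 kcal/mol; after the median is added the sum, 10.0 kcal/mol, stands 0.0 kcal/mol away, within the allowance. This step is itself among the 338 steps counted.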